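Four atoms react in `COC(=O)Oc1cc[c:2]([O:6]/[C:4](C(F)(F)F)=[N:5]/C)cc1>>COC(=O)Oc1cc[c:2]([N:5](C)[C:4](C(F)(F)F)=[O:6])cc1`, and the groups on them can be read off the drawing. C2 is a carbon of a benzene ring, and the two ring carbons next to it each carry a hydrogen. C4 carries a trifluoromethyl group on both sides of the arrow. N5 carries a methyl group on both sides of the arrow. Across the ring from C2 stands a methyl carbonate group, attached through one of its oxygens. The step drawn here, read from left to right, is a Chapman rearrangement.

What is each molecule? The molecule on the left is an imidate: C4 is double-bonded to N5 and single-bonded to O6, and O6 links C4 to the ring at C2. The molecule on the right is an amide: C4 is double-bonded to O6 and single-bonded to N5. Its N5 holds three carbons: the methyl carbon, C4 and C2. The two molecules are isomers, and every atom on the left stands again on the right.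

Which bonds change? At C2, one bond is exchanged for another. C2-O6 breaks and C2-N5 forms. Between the other two atoms, the double bond changes place. O6-C4 rises to a double bond, and C4-N5 drops to a single bond. C4 keeps both of its neighbours, O6 and N5, so the chain of these three atoms stays in one piece.

What moves, and what stays? The ring moves as one unit, with its carbonate group on board, from O6 to N5. O6 and N5 are both bound to C4, so C2 passes between two atoms that share a neighbour. The methyl group stays on N5 and the trifluoromethyl group stays on C4. The carbonate group keeps all of its bonds, and none of them stands among those that change. One molecule goes in, one comes out, and no third molecule enters the drawn step.

How far have C2-N5 and C2-O6 come at the saddle point between these two structures, and where does this step stand among its like?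

At B3LYP-D3(BJ)/def2-SVP in the gas phase: electronic energies, counted from the minimum at the reactant end of the path; a bond's progress is the share made of its change in Wiberg bond order between the path's two ends. The barrier comes to 44.0 kcal/mol, the reaction energy to -19.5 kcal/mol. At the saddle point C2-N5 measures 1.92 Å (bond order 0.46) and C2-O6 measures 1.81 Å (bond order 0.50). The 111 steps of its class, computed alike, have a median of 46% for how far the two forming and breaking bonds have come at the saddle point, and eight of ten lie between 45% and 47%; here it is 47% on the mean: this step lies at the upper edge of that span, within a point of its end. Cut in two at their median reaction energy, -18.7 kcal/mol, these steps stand so: the more downhill half has its saddle points at a median of 46%, the other half at 46%: within a point of each other: in this class the two halves do not part; this step is of the more downhill half. The 116 classes computed alike, cut in three by their median reaction energies: in the most downhill third (-107.7 kcal/mol to -31.9 kcal/mol) the classes' saddle points lie at a median of 27%, in the middle third at 40%, in the third at the uphill end (-6.0 kcal/mol to +37.8 kcal/mol) at 51%; this step's class, at -18.7 kcal/mol, is of the middle third; for related steps textbooks know this direction, the more downhill the earlier the saddle point, as the Hammond postulate. In this step's class the bonds have come within one point of the class's median in eight of ten or more of the steps: so much to allow for on a next step of the class.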